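On seeing `C1C[C@H]2[C@H]([C@@H]3C[N:7]([C@H]2c2cccc(N)c32)C)C1.C(=C)[CH2:6][Br:4]>>C=C[CH2:6][N@+:7]1(C)C[C@@H]2c3c(N)cccc3[C@H]1[C@H]1CCC[C@H]12.[Br-:4]`, the forecaster thought of the lone pair on N7, which should attack C6 from the rear and expel bromide. Two neutral molecules would become a separated cation and anion. The forecaster reasoned that this charge separation would push the transition state late. It expected the carbon-bromine bond to be well stretched at that point. It also expected the bond from N7 to C6 to be well developed, though longer than in the product.

How high should the barrier be? The forecaster thought the allyl group would help, because the neighbouring vinyl pi system should stabilise the transition state. Bromide should be a good leaving group. N7 should be a fairly strong nucleophile, since its ring should tie its substituents back and leave the lone pair exposed. The forecaster judged that the ring-fusion carbon and the cyclopentane ring beside N7 would hinder the attack somewhat. It argued that joining two molecules into one would cost translational and rotational entropy on top of the electronic energy of the saddle point.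

What has to be known before any of this can be tested? Call `C1CC[C@H]2[C@H]3c4c(N)cccc4[C@H]([N:7](C)C3)[C@@H]12` the substrate and `C(=C)[CH2:6][Br:4]` the allyl bromide. Two bonds change: N7-C6 forms and C6-Br4 breaks. The drawing shows an SN2 attack on an alkyl halide by a tertiary amine.

The neural network potential OrbMol v2 gave the coordinates and energies. Throughout, the zero is the separate molecules, in gas-phase free energy (low modes after Grimme, 1 atm and 298 K), save where noted.

The first question is the height of the saddle point, and the calculation arrives at a barrier that comes to 32.0 kcal/mol. The blind forecast of 22.0 kcal/mol for the barrier came out 10.0 kcal/mol too low. The barrier belongs to one initial conformer.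

What does the transition state itself look like? For the bonding, bond orders (Wiberg) and charges stem from GFN2-xTB. Across the two molecules, the substrate has given up charge at the saddle point. In return, the allyl bromide has taken up charge at the transition state. How strongly is C6 bound to each neighbour there? The computed structure has N7-C6 with a bond order of 0.37 at the transition state and C6-Br4 with a bond order of 0.43. Its three reacting atoms form an angle N7-C6-Br4 of 163° in the transition structure.

That leaves the two lengths, each of which needs a reference. For the bond to bromine, the reactant has C6-Br4 of length 1.97 Å at the reactant end. The saddle point has C6-Br4 of length 2.57 Å in the transition structure. The guess of 2.45 Å for C6-Br4 came out 0.12 Å too short.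

For the bond to nitrogen, the product shows N7-C6 at 1.53 Å at the end of the path. The saddle point shows N7-C6 of length 1.97 Å at the saddle. The guess of 2.08 Å for N7-C6 proved 0.11 Å too long. The potential mimics ωB97M-V with def2-TZVPD.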